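`C[C:5]#[N+:4][CH2-:3].COC(=O)O[CH:1]=[CH2:2]`

The bonds at issue, C5-C2 and C3-C1, are read off the labelled reaction `C[C:5]#[N+:4][CH2-:3].COC(=O)O[CH:1]=[CH2:2]>>COC(=O)O[C@H:1]1[CH2:3][N:4]=[C:5](C)[CH2:2]1`. As drawn, from left to right, this step is a 1,3-dipolar cycloaddition of a nitrile ylide to an alkene. The nitrile ylide carries a formal positive charge on N4 and a formal negative charge on C3, its methylene end, and N4 is triply bonded to C5, which bears a methyl group. The alkene is methyl vinyl carbonate: C1 bears the carbonate oxygen and one hydrogen, and C2 is the unsubstituted methylene end. C5-C2 forms, joining the methyl-bearing carbon of the ylide to that methylene end. C3-C1 forms, joining the methylene end of the ylide to the oxygen-bearing carbon of the alkene. C2-C1 drops to a single bond. The carbon-nitrogen triple bond of the ylide stands as a carbon-nitrogen double bond in the product, which carries no formal charge. That product, `COC(=O)O[C@H:1]1[CH2:3][N:4]=[C:5](C)[CH2:2]1`, has a ring of five atoms, and C1 is a stereocentre in it, drawn with a single configuration. A solvent model enters by single points alone, on the geometries optimised in the gas phase; each barrier stands above the separated molecules; the level is B3LYP-D3(BJ)/def2-SVP throughout, and the kind of energy is electronic. From the gas phase to a conductor-like polarizable continuum model of acetonitrile this step's barrier goes from 3.2 kcal/mol to 4.2 kcal/mol; the shift with the change of medium is +1.0 kcal/mol. Among the steps counted for the class, 166 in all, the barrier shifts by a median of +1.8 kcal/mol, in eight of ten steps by +0.8 kcal/mol to +2.7 kcal/mol; this step is one of the counted; it lies within that span. When a further step of the class is taken up, the barrier in the gas phase plus 1.8 kcal/mol serves as the estimate of the one in the conductor-like model of acetonitrile; the margin that goes with the estimate is 1.0 kcal/mol, the span's greatest distance from the median; the margin takes up the spread of the shift: how near a continuum model comes to a real solvent is another matter; the margin of this class is larger than half of its median shift (1.0 kcal/mol against 1.8 kcal/mol): in eight of ten counted steps the barrier shifts the same way, by +0.8 kcal/mol at one end and +2.7 kcal/mol at the other. Carried out on this step, the rule gives 3.2 kcal/mol plus 1.8 kcal/mol, that is 5.0 kcal/mol; computed in the conductor-like model of acetonitrile, the barrier is 4.2 kcal/mol, a distance of 0.8 kcal/mol, inside the margin; without the 1.8 kcal/mol of the rule the gap is 1.0 kcal/mol.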